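At the reactant end of the path two molecules lie side by side with every bond still as drawn. One is `C[C:6](C#N)=[N+:3]=[N-:1]`, in which the carbon C6 carries a methyl group and a cyano group and is doubly bonded to N3, which bears the formal positive charge; N1, at the end of the chain, bears the formal negative charge. The other is `Cl[C:2]#[CH:9]`, a triple bond with chlorine on C2 and hydrogen on C9.

What has to happen to reach `C[C@:6]1(C#N)[N:3]=[N:1][CH:9]=[C:2]1Cl`? C6-C2 forms and N1-C9 forms, so the three-atom chain C6, N3, N1 is joined at both of its ends to the two carbons of the alkyne. The product holds a ring of five atoms. Within it C6-N3 drops to a single bond, and the triple bond C2-C9 is drawn as a double bond. C6 ends up with four different neighbours: methyl, cyano, N3 and C2.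

The drawn structures leave several things open. How high is the climb? Where on the path does the transition state lie? Does the path run through a single stage or through several? And where does each of the two new bonds reach the midpoint of its change?

Two conventions are needed to follow the path. For the energies, energies are given in electronic energy at B3LYP-D3(BJ)/def2-SVP in the gas phase, unless something else is named, and a barrier is counted from the complex of the two partners. For the bonds, by bond order is meant the Wiberg bond order in the IAO basis.

The place to look at the start of the stretch is the pair of gaps between the two molecules, from C6 to C2 and from N1 to C9. In the calculation, 4% into the stretch of the path in which the bonds change, the electronic energy at B3LYP-D3(BJ)/def2-SVP in the gas phase stands at 11.2 kcal/mol above the complex of the two partners; C6-C2 is 2.60 Å long (bond order 0.07), N1-C9 is 2.52 Å long (0.07).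

Where does the top of the climb come? According to the computed path, the transition state comes at 30% of the stretch of the path in which the bonds change, and judged by how far the bond changes have come, the transition state is early. The reacting atoms form a ring of five atoms there.

How high is that top? The path's own level yields a barrier in electronic energy above the complex of the two partners at B3LYP-D3(BJ)/def2-SVP in the gas phase that comes to 18.1 kcal/mol. An energy recomputed on the same geometry yields a barrier in electronic energy above the complex of the two partners at ωB97M-V/def2-TZVP//B3LYP-D3(BJ)/def2-SVP in the gas phase that comes to 20.2 kcal/mol.

Is there any resting place between the two ends? On this question the path has a single stage.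

How do the two new bonds stand along the stretch? For the carbon-carbon contact, C6-C2 reaches half of its change at 45% of the stretch of the path in which the bonds change. For the nitrogen-carbon contact, N1-C9 reaches half of its change at 52% of that stretch.

What remains is to look at the product side of the path, once more at the two distances that close the ring and at the energy relative to the starting complex. In the optimised path, 74% into the stretch of the path in which the bonds change, the electronic energy at B3LYP-D3(BJ)/def2-SVP in the gas phase stands at 13.9 kcal/mol below the complex of the two partners; C6-C2 is 1.76 Å long (bond order 0.82), N1-C9 is 1.86 Å long (0.77).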